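`C=CC[N:1]=[N+:9]=[N-:3].CCOC[C:8]#[CH:7]>>C=CC[n:1]1[n:9][n:3][cH:7][c:8]1COCC`

`COC[N:1]=[N+:9]=[N-:3].CCOC[C:8]#[CH:7]>>CCOC[c:8]1[n:1](COC)[n:9][n:3][cH:7]1`

Read from left to right, both reactions drawn here are of one class: each is a 1,3-dipolar cycloaddition of an azide to an alkyne.

Common to the allyl member and the methoxymethyl member are the alkyne and the three-nitrogen chain of the azide. The alkyne is ethyl propargyl ether: C7 is its terminal carbon and bears a hydrogen, and C8 bears the ethoxymethyl group. In the azide, N1 carries the organic group, N9 is the central nitrogen with a formal positive charge, and N3 is the terminal nitrogen with a formal negative charge. Two bonds form in each reaction, N1-C8 and N3-C7, and no bond breaks. N1-N9, N9-N3 and C8-C7 remain as ring bonds of the product. The one group that is changed stands on N1, an atom that gains a bond: the allyl member has a three-carbon chain ending in a carbon-carbon double bond, joined to N1 through its methylene carbon, and the methoxymethyl member has a methylene carbon that links N1 to the oxygen of a methoxy group. Each product is a triazole, a five-membered ring of N1, N9, N3, C7 and C8. The ring carries the changed group on N1 and the ethoxymethyl group on the neighbouring C8, and C7 keeps its hydrogen.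

The zero of both barriers is the separated molecules; the numbers compared are electronic energies in the gas phase; one set of geometries, from B3LYP-D3(BJ)/def2-SVP, serves both levels; a gap is called only where it is larger than 1.0 kcal/mol. At B3LYP/def2-SVP the barrier is 19.0 kcal/mol for the allyl member and 17.7 kcal/mol for the methoxymethyl member, a gap of 1.3 kcal/mol with the methoxymethyl member as the lower. The allyl member's barrier stands at 10.1 kcal/mol and the methoxymethyl member's at 9.7 kcal/mol at B3LYP-D3(BJ)/def2-SVP; at 0.4 kcal/mol apart the two are too close to call. Between B3LYP/def2-SVP and B3LYP-D3(BJ)/def2-SVP the two barriers move by -8.9 kcal/mol (the allyl member) and -8.0 kcal/mol (the methoxymethyl member); the gap between the two, counted as the methoxymethyl member's barrier less the allyl member's, changes from -1.3 kcal/mol to -0.4 kcal/mol, by 0.9 kcal/mol. Among 420 counted pairs that 327 reactions of the class form, the median size of a barrier's move is 6.4 kcal/mol, that of a gap's move 0.6 kcal/mol; 1.4 kcal/mol or less is the move of eight gaps in ten; among the 213 pairs with a called gap at B3LYP/def2-SVP the order is the same at B3LYP-D3(BJ)/def2-SVP for 163, the other way round for 7 and too close to call for 43; this pair is among those counted. Turning to a further pair of the class, take the gap at B3LYP/def2-SVP as the estimate of the gap at B3LYP-D3(BJ)/def2-SVP, usually to within 1.4 kcal/mol; a barrier by itself moves by 6.4 kcal/mol in the median, at least twice as far as a gap (0.6 kcal/mol); what is counted is what the change of level does to a pair's gap, not the error of either level. Here the gap moves by 0.9 kcal/mol, which is within the allowance of 1.4 kcal/mol; the methoxymethyl member has the lower barrier at B3LYP/def2-SVP; at B3LYP-D3(BJ)/def2-SVP the two are too close to call.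

How often such an estimate holds was counted on some computed cases of the class; for further cases it may hold less often.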